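`[CH:3]#[N+:9][S-:7].C[C:6](C)=[CH:2]C=O>>C[C:6]1(C)[CH:3]=[N:9][S:7][C@@H:2]1C=O`

`[CH:3]#[N+:9][S-:7].C[C:6](C)=[CH:2]CC#N>>C[C:6]1(C)[CH:3]=[N:9][S:7][C@@H:2]1CC#N`

Each of the two reactions drawn here, read from left to right, is a 1,3-dipolar cycloaddition of a nitrile sulfide to an alkene.

The formyl member and the cyanomethyl member differ at one place, the group on C2: a formyl group in the formyl member, and in the cyanomethyl member a methylene carbon bonded to C2 and carrying a cyano group. The nitrile sulfide is the same molecule in both reactions. Its carbon, C3, bears one hydrogen and is triply bonded to N9, and N9 is bonded to S7; the formal positive charge stands on N9, the formal negative charge on S7. The alkene has a double bond between C6 and C2. C6 carries two methyl groups, and C2 carries one hydrogen and the group that varies. In each reaction two bonds form, C3-C6 and S7-C2, and none breaks as drawn. C6-C2 drops to a single bond, and C3-N9, triple in the nitrile sulfide, is drawn double in the product. The varied group therefore sits directly on C2, an atom that gains a bond to S7. Each product is a ring of five atoms, C6, C3, N9, S7 and C2, with the two methyl groups on C6 and the formyl or cyanomethyl group intact on C2.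

A barrier means, for both members, the height above the separated molecules; no lower barrier is named where the two lie within 1.0 kcal/mol; the barriers are given in electronic energy, in the gas phase; one set of geometries, from B3LYP-D3(BJ)/def2-SVP, serves both levels.

The formyl member comes to a barrier of 4.2 kcal/mol at B3LYP-D3(BJ)/def2-SVP, the cyanomethyl member to one of 5.8 kcal/mol: the two lie 1.6 kcal/mol apart, and the formyl member has the lower barrier.

At B3LYP-D3(BJ)/def2-TZVP, the formyl member has a barrier of 6.3 kcal/mol and the cyanomethyl member one of 8.3 kcal/mol; the gap is 2.0 kcal/mol, and the lower barrier is the formyl member's.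

Set against B3LYP-D3(BJ)/def2-SVP, B3LYP-D3(BJ)/def2-TZVP moves the formyl member's barrier by +2.1 kcal/mol and the cyanomethyl member's by +2.5 kcal/mol; the gap between the two, counted as the cyanomethyl member's barrier less the formyl member's, changes from +1.6 kcal/mol to +2.0 kcal/mol, by 0.4 kcal/mol.

Taking the counted pairs of the class together, 522 pairs of 364 reactions, by size, the median move is 2.7 kcal/mol for a barrier and 0.4 kcal/mol for a gap, and eight gaps of ten move by 0.8 kcal/mol or less; the order that is called at B3LYP-D3(BJ)/def2-SVP, in 284 pairs, stands at B3LYP-D3(BJ)/def2-TZVP in 254, is turned round in none and is too close to call in 30; this pair is among those counted.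

Turning to a further pair of the class, what the gap is at B3LYP-D3(BJ)/def2-SVP serves as the estimate at B3LYP-D3(BJ)/def2-TZVP, and eight of ten stay within 0.8 kcal/mol of that; a single barrier is another matter: its median move, 2.7 kcal/mol, is at least twice the gap's, 0.4 kcal/mol; these numbers leave aside how near either level comes to the truth.

This pair's own move of the gap, 0.4 kcal/mol, lies within the 0.8 kcal/mol that covers eight cases of ten; the order of the two holds, with the formyl member the lower at B3LYP-D3(BJ)/def2-SVP as at B3LYP-D3(BJ)/def2-TZVP.

How often such an estimate holds was counted on some computed cases of the class; for further cases it may hold less often.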